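Where does the silyl group go in this ring, and what does the trip cost? Here is the step as drawn: `O=[N+]([O-])[C:1]1=[CH:6][C@H:3]([SiH3:2])[CH:9]=[CH:7]1>>O=[N+]([O-])[C:1]1=[CH:7][C@@H:9]([SiH3:2])[CH:3]=[CH:6]1`. The step drawn here, read from left to right, is a [1,5]-sigmatropic shift of a silyl group around a cyclopentadiene ring.

Read the two sides with me. You have a five-membered carbon ring. C1 carries the nitro group, and C3 carries the silyl group. On the left, C3 is the one saturated ring carbon. On the right, that carbon is C9, a direct ring neighbour of C3. What has to happen to silicon, then? Si2-C3 breaks and Si2-C9 forms: one bond lost, one bond made. Now look at the double bonds of the ring. C3-C6 rises to a double bond, and so does C7-C1. C9-C7 drops to a single bond, and so does C1-C6. The nitro group stays on C1, and that carbon lies two ring bonds from C3 and two from C9.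

That leaves you with some open questions. Does the group make the move in one go, or does it stop on the way? How far have the two silicon bonds come at the top? And how high is the top?

Take the stop first. The path has a single stage. Next, the top of the path. You start from an Si2-C3 distance of 1.93 Å at the reactant end of the path, and you finish with an Si2-C9 distance of 1.93 Å at the product end of the path. What lies between them? The calculation finds lengths of 2.17 Å for Si2-C9 and 2.17 Å for Si2-C3 at the transition state.

To say how far each bond has come, you need a measure: by bond order is meant the Wiberg bond order in the IAO basis, by charge the IAO charge, at B3LYP-D3(BJ)/def2-SVP. Si2-C9 has made 50% of its change in bond order at the transition state, and Si2-C3 has made 50% of its change in bond order. Where does that place the saddle point along the path? The transition state is central.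

What about the ring itself? Beside the moving group, the calculation has a bond order of 1.36 for C3-C6 at the transition state and a bond order of 1.36 for C9-C7. At C1 you find a bond order of 1.38 for C7-C1 and a bond order of 1.38 for C1-C6.

Which way does charge shift at the two carbons that trade the silyl group? The calculation places -0.35 e on C3 at the reactant end of the path and -0.15 e on C9. At the top it places -0.24 e on C3 at the transition state and -0.24 e on C9. On silicon you see 0.65 e on Si2 at the reactant end of the path and 0.69 e on Si2 at the transition state.

Now for the cost. Barriers are counted from the minimum at the reactant end of the path; unless something else is named they are given in electronic energy, in the gas phase, at PBE0-D3(BJ)/def2-SVP//B3LYP-D3(BJ)/def2-SVP. For this shift the calculation gives a barrier in electronic energy above the minimum at the reactant end of the path at PBE0-D3(BJ)/def2-SVP//B3LYP-D3(BJ)/def2-SVP in the gas phase that comes to 11.1 kcal/mol. And where does the step end? It closes with a reaction energy of 0.0 kcal/mol in electronic energy between the minima at the two ends of the path at PBE0-D3(BJ)/def2-SVP//B3LYP-D3(BJ)/def2-SVP in the gas phase.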